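I start with what is drawn: `C/[N:9]=[C:7](\c1ccc(Cl)cc1)[N:6]=[N+:2]=[N-:4]>>C[n:9]1[c:7](-c2ccc(Cl)cc2)[n:6][n:2][n:4]1`. On the left I read an open chain. A methyl group sits on N9. N9 carries a double bond to C7. C7 holds the chlorophenyl ring and also N6. N6 is the inner nitrogen of the azide group. From N6 the chain runs on through N2 to N4, the terminal nitrogen. The plus charge sits on N2 and the minus charge on N4. So the chain reads N9, C7, N6, N2, N4, with the methyl group at one end and bare N4 at the other.

Now the right side. I count the ring: five atoms, four nitrogens and one carbon. It carries two groups, a methyl group and the chlorophenyl ring. I check where they went. The methyl group is still on N9. The chlorophenyl ring is still on C7. N2 still stands between N6 and N4. N9 now has a new neighbour, N4.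

As drawn, from left to right, this step is an azide-tetrazole ring closure.

That settles what must happen. N9-N4 forms and closes the ring. It is the one new bond, and nothing breaks as drawn. The other changes need a gauge, so I fix it now: bond orders are Wiberg bond orders in the IAO basis and charges are IAO charges. By the computed bond orders, C7-N6 goes up, while N9-C7 and N2-N4 go down. I will keep my eye on N9-N4, the bond that makes the ring.

My questions are plain. Where on the path does the transition state lie? How high does it stand? How many stages does the path have? Where does N9-N4 reach the middle of its change? And what separates the two ends of the path?

Positions will be counted along the stretch of the path in which the bonds change. Energies need a convention too: the level is B3LYP-D3(BJ)/def2-SVP in the gas phase and the energies are given in electronic energy, unless something else is named; a barrier is counted from the minimum at the reactant end of the path.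

I take N9 and N4, the two ends of the chain, and look at how far apart they stand near the start of that stretch. There, at 1% of the stretch of the path in which the bonds change the electronic energy at B3LYP-D3(BJ)/def2-SVP in the gas phase is 9.9 kcal/mol above the minimum at the reactant end of the path, with N9-N4 at 2.52 Å (bond order 0.11).

Next, the top of the climb. Where is it? The transition state comes at 32% of the stretch of the path in which the bonds change. How high? The calculation arrives at a 13.0 kcal/mol barrier in electronic energy above the minimum at the reactant end of the path at B3LYP-D3(BJ)/def2-SVP in the gas phase. Beside it stands a 13.8 kcal/mol barrier in electronic energy above the minimum at the reactant end of the path at ωB97M-V/def2-TZVP//B3LYP-D3(BJ)/def2-SVP in the gas phase.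

I place that saddle point against the bond changes. Judged by how far the bond changes have come, the transition state is early. Now the shape of the whole profile. The path has a single stage.

Back to the ring bond and the middle of its change. N9-N4 reaches half of its change at 59% of the stretch of the path in which the bonds change.

I look once more at the N9-N4 distance, this time on the far side of the transition state. Here, at 76% of the stretch of the path in which the bonds change the electronic energy at B3LYP-D3(BJ)/def2-SVP in the gas phase is 1.7 kcal/mol above the minimum at the reactant end of the path, with N9-N4 at 1.69 Å (bond order 0.86).

The point at 76% of that stretch is not the path's end: its energy stands 19.6 kcal/mol above the minimum at the product end of the path. The calculation arrives at a reaction energy of -17.9 kcal/mol in electronic energy between the minima at the two ends of the path at B3LYP-D3(BJ)/def2-SVP in the gas phase.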